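The ring of atoms in which the bonds change is where these notes start, and the step to read it from is `CO[C:2]([O:9][C@H:1](c1ccc([N+](=O)[O-])cc1)[CH:4]=[CH2:7])=[CH2:8]>>CO[C:2](=[O:9])[CH2:8][CH2:7]/[CH:4]=[CH:1]/c1ccc([N+](=O)[O-])cc1`.

Walk the reactant atom by atom. C8 is a methylene end, doubly bonded to C2. C2 carries the methoxy group and O9. O9 is bonded to C1, and C1 carries the nitrophenyl group, a hydrogen and C4. C4 is doubly bonded to C7, the other methylene end. That open chain has C7 and C8 at its two ends.

Now read the product against it. C8-C7 is a new bond, and O9-C1 breaks. C2-O9 rises to a double bond, so C2 is now the carbon of a methyl ester group. C8-C2 drops to a single bond. C1-C4 rises to a double bond, drawn trans, and C4-C7 drops to a single bond. C1 is a stereocentre in the reactant as drawn; in the product it is an alkene carbon, so that stereocentre is gone. At the saddle point the reacting atoms form a ring of six atoms, and its shape is a boat.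

As drawn, from left to right, this step is a Claisen-type [3,3]-sigmatropic rearrangement of an allyl vinyl or allyl aryl ether, sulfide or amine.

The saddle point and the minima on both sides were optimised at B3LYP-D3(BJ)/def2-SVP. Every other level in these notes is a single point on those geometries. What stays open: how high is the barrier at each level, how far apart do the levels put it, and what happens to the reaction energy?

The setting, unless another is named: electronic energy, B3LYP-D3(BJ)/def2-SVP, the gas phase, with a barrier measured from the reactant at its lowest located minimum.

Shifts before barriers. A change of basis set comes up at the head of the list: set against B3LYP-D3(BJ)/def2-SVP, B3LYP-D3(BJ)/def2-TZVP//B3LYP-D3(BJ)/def2-SVP lowers the barrier, counted from the reactant at its lowest located minimum, by 1.3 kcal/mol; both barriers are in electronic energy in the gas phase. Next comes another functional on that same basis set: set against B3LYP-D3(BJ)/def2-SVP, PBE0-D3(BJ)/def2-TZVP//B3LYP-D3(BJ)/def2-SVP raises the barrier, counted from the reactant at its lowest located minimum, by 2.2 kcal/mol; both barriers are in electronic energy in the gas phase. Then a third functional, on the basis set of the geometry's own level: set against B3LYP-D3(BJ)/def2-SVP, ωB97X-D/def2-SVP//B3LYP-D3(BJ)/def2-SVP raises the barrier, counted from the reactant at its lowest located minimum, by 7.1 kcal/mol; both barriers are in electronic energy in the gas phase.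

And the barriers themselves, in the same order?

Level after level on the same structures (the saddle point and the minima on both sides, from B3LYP-D3(BJ)/def2-SVP), the barrier in electronic energy above the reactant at its lowest located minimum in the gas phase reads 18.4 kcal/mol at B3LYP-D3(BJ)/def2-SVP, 17.1 kcal/mol at B3LYP-D3(BJ)/def2-TZVP, 20.6 kcal/mol at PBE0-D3(BJ)/def2-TZVP and 25.5 kcal/mol at ωB97X-D/def2-SVP.

Now the other end of the path, the trans alkene with its ester group, in the same order of levels. For the step as a whole, the calculation gives a reaction energy of -40.4 kcal/mol between the reactant and the product, each at its lowest located minimum, in electronic energy at B3LYP-D3(BJ)/def2-SVP in the gas phase. The first single point carries a reaction energy of -40.1 kcal/mol between the reactant and the product, each at its lowest located minimum, in electronic energy at B3LYP-D3(BJ)/def2-TZVP//B3LYP-D3(BJ)/def2-SVP in the gas phase. The second carries a reaction energy of -41.6 kcal/mol between the reactant and the product, each at its lowest located minimum, in electronic energy at PBE0-D3(BJ)/def2-TZVP//B3LYP-D3(BJ)/def2-SVP in the gas phase. The third carries a reaction energy of -41.3 kcal/mol between the reactant and the product, each at its lowest located minimum, in electronic energy at ωB97X-D/def2-SVP//B3LYP-D3(BJ)/def2-SVP in the gas phase.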